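`C[C:6](=[O:2])[C@@H:3](C1CCC1)[SiH:5](C)C`

Start with the ketone as drawn. C6 is the carbonyl carbon: it carries a methyl group and the double bond to O2. Right next to it sits C3, and besides its bond to C6 that carbon holds a hydrogen, a cyclobutyl ring and the silicon Si5. The silicon in turn carries two methyl groups and a hydrogen of its own. The molecule has one oxygen, O2, and C3 is drawn with a defined configuration.

The reaction as drawn is `C[C:6](=[O:2])[C@@H:3](C1CCC1)[SiH:5](C)C>>C/[C:6]([O:2][SiH:5](C)C)=[CH:3]/C1CCC1`.

As drawn, from left to right, this step is a 1,3-shift of a silyl group from carbon to oxygen.

On the right-hand side Si5 stands on O2, and C3 keeps its hydrogen and its cyclobutyl ring. Si5-O2 forms and Si5-C3 breaks. C3-C6 rises to a double bond, and C6-O2 drops to a single bond.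

What would a chemist make of this with only the drawing in hand? The forecaster reasoned that the new silicon-oxygen bond would be much stronger than the silicon-carbon bond it replaced. It expected that gain to outweigh the trade of the carbonyl double bond for a carbon-carbon double bond. The step should therefore run clearly downhill. For the climb, the forecaster pictured silicon sitting between the departing carbon and the arriving oxygen. It reasoned that silicon would have to stretch toward oxygen while the bond to carbon lengthened. The small groups on silicon and the alkyl group on the carbon were expected to ease this slightly.

Now for numbers. For everything that comes next, energies are given in electronic energy at ωB97M-V/def2-TZVP//B3LYP-D3(BJ)/def2-SVP in the gas phase, unless something else is named, and a barrier is counted from the reactant at its lowest located minimum. The saddle point stands at a 33.9 kcal/mol barrier in electronic energy above the reactant at its lowest located minimum at ωB97M-V/def2-TZVP//B3LYP-D3(BJ)/def2-SVP in the gas phase.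

The blind forecast of 33.0 kcal/mol for the barrier in electronic energy above the reactant at its lowest located minimum at ωB97M-V/def2-TZVP//B3LYP-D3(BJ)/def2-SVP in the gas phase lies 0.9 kcal/mol under the calculated value and counts as a hit.

Next, hold the structures still and change the method. Keeping the structures of the saddle point and of the minima on both sides as B3LYP-D3(BJ)/def2-SVP gave them, the barrier in electronic energy above the reactant at its lowest located minimum in the gas phase is 37.9 kcal/mol at B3LYP-D3(BJ)/def2-SVP, 36.6 kcal/mol at B3LYP-D3(BJ)/6-31G(d), 34.3 kcal/mol at M06-2X/def2-TZVP, 34.0 kcal/mol at PBE0-D3(BJ)/def2-TZVP and 33.9 kcal/mol at ωB97M-V/def2-TZVP. Set against the geometry's own numbers, going from B3LYP-D3(BJ)/def2-SVP to B3LYP-D3(BJ)/6-31G(d)//B3LYP-D3(BJ)/def2-SVP, in electronic energy in the gas phase, lowers the barrier, counted from the reactant at its lowest located minimum, by 1.3 kcal/mol. For the other two methods, going from B3LYP-D3(BJ)/def2-SVP to M06-2X/def2-TZVP//B3LYP-D3(BJ)/def2-SVP, in electronic energy in the gas phase, lowers the barrier, counted from the reactant at its lowest located minimum, by 3.6 kcal/mol, and going from B3LYP-D3(BJ)/def2-SVP to PBE0-D3(BJ)/def2-TZVP//B3LYP-D3(BJ)/def2-SVP, in electronic energy in the gas phase, lowers the barrier, counted from the reactant at its lowest located minimum, by 3.9 kcal/mol.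

Solvent comes last. Going from the gas phase to a conductor-like polarizable continuum model of acetonitrile at B3LYP-D3(BJ)/def2-SVP, in electronic energy, raises the barrier, counted from the reactant at its lowest located minimum, by 1.2 kcal/mol. Two more continuum treatments complete the picture. Going from the gas phase to a conductor-like polarizable continuum model of toluene at B3LYP-D3(BJ)/def2-SVP, in electronic energy, moves the barrier, counted from the reactant at its lowest located minimum, by 0.6 kcal/mol, which counts as about the same. Going from the gas phase to the SMD (solvation model based on density) continuum model of toluene at B3LYP-D3(BJ)/def2-SVP, in electronic energy, moves the barrier, counted from the reactant at its lowest located minimum, by 0.5 kcal/mol, which counts as about the same.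

That leaves the question of where the step ends up. The path closes with a reaction energy in electronic energy between the minima at the two ends of the path at ωB97M-V/def2-TZVP//B3LYP-D3(BJ)/def2-SVP in the gas phase that comes to -10.1 kcal/mol. The step also carries a reaction energy in electronic energy between the minima at the two ends of the path at B3LYP-D3(BJ)/def2-SVP in the gas phase that comes to -8.3 kcal/mol. The two sides show a reaction energy in electronic energy between the separate, relaxed molecules of the two sides at ωB97M-V/def2-TZVP//B3LYP-D3(BJ)/def2-SVP in the gas phase that comes to -10.1 kcal/mol.

The blind forecast of -18.0 kcal/mol for the reaction energy in electronic energy between the separate, relaxed molecules of the two sides at ωB97M-V/def2-TZVP//B3LYP-D3(BJ)/def2-SVP in the gas phase lies 7.9 kcal/mol under the calculated value.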